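Let us begin with what the forecaster had in front of it: the structures, the bonds that change, the level, the medium and the question, and not one number of the calculation. We put the step on the board: `[c:5]1(Oc2c(C#N)ccc(Cn3cncc3)c2)[cH:2][cH:7]cc(C(C)(C)C)c1.F[C:8](F)F>>[CH:7]1[C@@H:2]([C:8](F)(F)F)[C:5](Oc2cc(Cn3cncc3)ccc2C#N)C=C(C=1)C(C)(C)C`. In the six-membered ring, C2 sits between C5 and C7. C5 carries the oxygen that links the two rings, and C8 is the carbon of the trifluoromethyl radical. On the right of the arrow C2-C8 forms, and C2-C5 and C7-C2 are drawn as single bonds.

In kind, the step is an addition of a small carbon radical to a ring carbon of a six-membered aromatic ring.

Now we follow the forecaster's thinking from those drawings. The forecaster reasoned that the radical was highly reactive and strongly electron-poor, and that the new carbon-carbon bond was fairly strong. It expected a clearly exothermic step and therefore an early transition state, with C2-C8 still long. The forecaster judged the ring fairly electron-rich, with the oxygen donating into it. It thought that polar charge transfer from the ring to the radical should lower the barrier slightly. It judged C2 activated and unhindered. The forecaster reasoned that the bulk of the free energy barrier would come from the entropy lost when two separate species combine, partly offset by soft modes at the transition state. The forecaster concluded with one figure for the barrier and one length for C2-C8.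

Now we turn to the calculation. For what comes next, numbers mean gas-phase free energy (298 K and 1 atm, Grimme's treatment of low modes), counted from the separate molecules. The source of both energies and geometries is a neural network potential named OrbMol v2.

Beside the arrow we write a -9.9 kcal/mol reaction energy between the isolated, relaxed molecules of both sides. Above it goes the number for the step itself, a 14.8 kcal/mol barrier. The blind guess of 10.5 kcal/mol for the barrier lies 4.3 kcal/mol under the calculated value. The barrier rests on a single starting conformer.

Let us draw up a column for the two ring bonds at C2. At the top of the column we write C2-C5 at 1.38 Å at the path's start and C7-C2 at 1.39 Å at the reactant end. Under them come C2-C5 at 1.40 Å in the transition structure and C7-C2 at 1.41 Å at the transition state. The column finishes with C2-C5 measuring 1.50 Å at the path's end and C7-C2 at 1.50 Å at the path's end.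

A second column belongs to the new bond, and it holds two entries. One entry is C2-C8 at 1.53 Å at the end of the path. The other is C2-C8 at 2.19 Å at the transition state. The forecast of 2.35 Å for C2-C8 is 0.16 Å longer than the calculated value. The potential was trained to match ωB97M-V with def2-TZVPD. The energy of the separated reactants was raised by four tenths of a kcal/mol, a correction fitted to DFT on related steps.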